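Two bonds have to be made in `N#Cc1ccc([N:2]=[N+:4]=[N-:5])cc1.FC(F)C[C:9]#[CH:8]>>N#Cc1ccc(-[n:2]2[n:4][n:5][cH:8][c:9]2CC(F)F)cc1`: N2-C9 and N5-C8. The drawing has none that has to be broken outright. N2 is the azide nitrogen that carries the benzene ring with its cyano group, and N5 is the far end of the azide. C9 is the alkyne carbon that carries the chain with the two fluorines, and C8 is the alkyne carbon that carries the hydrogen. The product carries a five-membered ring of three nitrogens and two carbons. In that ring, the benzene ring on N2 and the chain on C9 stand on neighbouring atoms. As drawn, from left to right, this step is a 1,3-dipolar cycloaddition of an azide to an alkyne.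

What I want from a calculation is a height for this step, and a feel for how much that height depends on the level somebody picks. The saddle point and the minima on both sides come from an optimisation at B3LYP-D3(BJ)/def2-SVP, and every other level here is a single-point energy on those structures. How high is the barrier? How much does the number differ from level to level? And how much energy comes out of the step as a whole? To keep the bookkeeping straight, unless the sentence names something else, read every energy as electronic energy at B3LYP-D3(BJ)/def2-SVP in the gas phase and every barrier as measured from the separated molecules.

The starting number belongs to the geometry's own level, where the calculation gives a barrier of 13.7 kcal/mol at B3LYP-D3(BJ)/def2-SVP in the gas phase, in electronic energy, above the separated molecules. The next single point returns a barrier of 19.9 kcal/mol at B3LYP/def2-SVP//B3LYP-D3(BJ)/def2-SVP in the gas phase, in electronic energy, above the separated molecules. Another single point brings a barrier of 17.7 kcal/mol at M06-2X/6-31G(d)//B3LYP-D3(BJ)/def2-SVP in the gas phase, in electronic energy, above the separated molecules. The one after that comes to a barrier of 13.7 kcal/mol at PBE0-D3(BJ)/def2-SVP//B3LYP-D3(BJ)/def2-SVP in the gas phase, in electronic energy, above the separated molecules. The final single point yields a barrier of 16.4 kcal/mol at PBE0-D3(BJ)/def2-TZVP//B3LYP-D3(BJ)/def2-SVP in the gas phase, in electronic energy, above the separated molecules.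

Now the product side of the step, taken through the levels in the same order. The geometry's own level puts the step at a reaction energy of -70.5 kcal/mol at B3LYP-D3(BJ)/def2-SVP in the gas phase, in electronic energy, between the separate, relaxed molecules of the two sides. The next single point returns a reaction energy of -63.2 kcal/mol at B3LYP/def2-SVP//B3LYP-D3(BJ)/def2-SVP in the gas phase, in electronic energy, between the separate, relaxed molecules of the two sides. Another brings a reaction energy of -75.7 kcal/mol at M06-2X/6-31G(d)//B3LYP-D3(BJ)/def2-SVP in the gas phase, in electronic energy, between the separate, relaxed molecules of the two sides. The one after that comes to a reaction energy of -79.2 kcal/mol at PBE0-D3(BJ)/def2-SVP//B3LYP-D3(BJ)/def2-SVP in the gas phase, in electronic energy, between the separate, relaxed molecules of the two sides. The final single point yields a reaction energy of -72.2 kcal/mol at PBE0-D3(BJ)/def2-TZVP//B3LYP-D3(BJ)/def2-SVP in the gas phase, in electronic energy, between the separate, relaxed molecules of the two sides.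

Back to the barrier, which is the number I plan around. How far does each single point sit from the geometry's own level? Taking them one at a time, in electronic energy in the gas phase, the change from B3LYP-D3(BJ)/def2-SVP to B3LYP/def2-SVP//B3LYP-D3(BJ)/def2-SVP raises the barrier, counted from the separated molecules, by 6.2 kcal/mol. For the next one, in electronic energy in the gas phase, the change from B3LYP-D3(BJ)/def2-SVP to M06-2X/6-31G(d)//B3LYP-D3(BJ)/def2-SVP raises the barrier, counted from the separated molecules, by 4.0 kcal/mol. For the one after that, in electronic energy in the gas phase, the change from B3LYP-D3(BJ)/def2-SVP to PBE0-D3(BJ)/def2-SVP//B3LYP-D3(BJ)/def2-SVP moves the barrier, counted from the separated molecules, by 0.0 kcal/mol: the two values count as about the same. And for the final single point, in electronic energy in the gas phase, the change from B3LYP-D3(BJ)/def2-SVP to PBE0-D3(BJ)/def2-TZVP//B3LYP-D3(BJ)/def2-SVP raises the barrier, counted from the separated molecules, by 2.7 kcal/mol.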